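Start with the drawings. The diene is `Cl[C:9]1=[CH:8][CH:7]=[CH:5]C1`: a five-membered ring with chlorine on the terminus C9, hydrogen on the other terminus C5, and a methylene between those two termini. The partner is `c1coc(C[CH:2]=[O:4])n1`: the aldehyde carbon C2 carries a hydrogen and a methylene that leads to the oxazole ring, and O4 is the carbonyl oxygen.

The fork is which end of the carbonyl goes to which diene terminus. The exo meta path, as drawn, is `Cl[C:9]1=[CH:8][CH:7]=[CH:5]C1.c1coc(C[CH:2]=[O:4])n1>>Cl[C@@:9]12C[C@@H:5]([CH:7]=[CH:8]1)[C@H:2](Cc1ncco1)[O:4]2`. On the two meta paths C5-C2 and C9-O4 form. On the two ortho paths C9-C2 and C5-O4 form. Drawn out, a meta product has O4 and chlorine both on C9, and an ortho product has C2 and chlorine on C9. Each regiochemistry comes in an exo and an endo form, and in each of the four the reacting atoms form a ring of six atoms at the transition state. C7-C8 rises to a double bond, and C5-C7, C8-C9 and C2-O4 drop to a single bond.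

The forecaster reasoned that the lone pairs of the chlorine would raise the electron density at C5. The forecaster expected that C5 would attack the electrophilic carbon C2. It thought that oxygen and chlorine on the same carbon C9 should add some stabilization to the meta paths. The forecaster argued that the ortho paths would ask a less nucleophilic C9 to bond to C2. The forecaster expected that both meta paths would lie below both ortho paths. The forecaster reasoned that the methylene link would leave the endo paths with no conjugated group to attract the diene. The forecaster judged that exo would lie below endo within each regiochemistry, and that this gap would be smaller than the one between meta and ortho.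

The level is ωB97M-V/def2-TZVP//B3LYP-D3(BJ)/def2-SVP in the gas phase, the energies are given in electronic energy and a barrier is counted from the separated molecules, unless something else is named. On the ordering of the four paths, the blind forecast that the barriers would rise in the order the exo meta path, the endo meta path, the exo ortho path and the endo ortho path does not hold: in rising order of the barrier in electronic energy above the separated molecules at ωB97M-V/def2-TZVP//B3LYP-D3(BJ)/def2-SVP in the gas phase: the endo meta path, 16.2 kcal/mol, and the endo ortho path, 16.3 kcal/mol, about the same; the exo meta path, 18.6 kcal/mol; the exo ortho path, 20.6 kcal/mol.

Now the saddle points, path by path. Bond orders are Wiberg bond orders in the IAO basis, at B3LYP-D3(BJ)/def2-SVP. The exo meta geometry has lengths of 1.91 Å for C5-C2 and 2.16 Å for C9-O4 at the transition state of the exo meta path, and the two forming bonds have made 43% of their change in bond order on average. Next comes the endo ortho structure, with lengths of 1.97 Å for C9-C2 and 2.06 Å for C5-O4 at the transition state of the endo ortho path, and the two forming bonds have made 45% of their change in bond order on average. The exo ortho structure has lengths of 2.01 Å for C9-C2 and 2.03 Å for C5-O4 at the transition state of the exo ortho path, and the two forming bonds have made 47% of their change in bond order on average. The optimised endo meta structure has lengths of 1.91 Å for C5-C2 and 2.14 Å for C9-O4 at the transition state of the endo meta path, and the two forming bonds have made 44% of their change in bond order on average.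

The two endo barriers need a direct look: the barrier in electronic energy above the separated molecules at ωB97M-V/def2-TZVP//B3LYP-D3(BJ)/def2-SVP in the gas phase of the endo ortho path and that of the endo meta path lie 0.1 kcal/mol apart, which counts as about the same. The endo meta path and the endo ortho path lie too close to name a winner. Within the meta pair, the barrier in electronic energy above the separated molecules at ωB97M-V/def2-TZVP//B3LYP-D3(BJ)/def2-SVP in the gas phase of the endo meta path lies 2.4 kcal/mol below that of the exo meta path. The series covers a range of 4.4 kcal/mol between the lowest and the highest value of the barrier in electronic energy above the separated molecules at ωB97M-V/def2-TZVP//B3LYP-D3(BJ)/def2-SVP in the gas phase in the series.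

How evenly do the two new bonds grow at each saddle point? In rising order of the synchronicity at the transition state: the exo meta path, 0.70, and the endo meta path, 0.71, about the same; the endo ortho path, 0.83, and the exo ortho path, 0.86, about the same. On the meta side, at the transition state of the exo meta path, C9-O4 is less advanced than C5-C2, and at the transition state of the endo meta path, C5-C2 is further along than C9-O4. As for position along the path, the transition state is central in all four paths.

And the products? In rising order of the reaction energy in electronic energy between the separate, relaxed molecules of the two sides at ωB97M-V/def2-TZVP//B3LYP-D3(BJ)/def2-SVP in the gas phase: the endo meta path, -15.7 kcal/mol, and the exo meta path, -15.2 kcal/mol, and the endo ortho path, -15.0 kcal/mol, about the same; the exo ortho path, -13.7 kcal/mol.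

Last, the meta pair shows a 14.8 kcal/mol barrier in electronic energy above the separated molecules at B3LYP-D3(BJ)/def2-SVP in the gas phase on the exo meta path and a 12.5 kcal/mol barrier in electronic energy above the separated molecules at B3LYP-D3(BJ)/def2-SVP in the gas phase on the endo meta path. The ortho pair shows a 12.0 kcal/mol barrier in electronic energy above the separated molecules at B3LYP-D3(BJ)/def2-SVP in the gas phase on the endo ortho path and a 15.2 kcal/mol barrier in electronic energy above the separated molecules at B3LYP-D3(BJ)/def2-SVP in the gas phase on the exo ortho path.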